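`CC[C:5](C(=O)OC)=[N+:6]=[N-:7].N#CC[C:4]#[CH:3]>>CC[C@:5]1(C(=O)OC)[N:6]=[N:7][C:4](CC#N)=[CH:3]1`

`COC(=O)[C:5](S(C)(=O)=O)=[N+:6]=[N-:7].N#CC[C:4]#[CH:3]>>COC(=O)[C@@:5]1(S(C)(=O)=O)[N:6]=[N:7][C:4](CC#N)=[CH:3]1`

Read from left to right, both reactions drawn here are of one class: each is a 1,3-dipolar cycloaddition of a diazo compound to an alkyne.

The ethyl member and the methylsulfonyl member differ in one group, the one on C5: an ethyl group, bound through its methylene carbon, in the ethyl member, and a methylsulfonyl group, bound through sulfur, in the methylsulfonyl member. In both diazo compounds C5 also carries a methyl ester group and is joined by a double bond to N6, which is joined in turn to N7; N6 bears a formal positive charge and N7 a formal negative charge. The partner is the same molecule in both reactions: a terminal alkyne in which C3 carries a hydrogen and C4 carries a cyanomethyl group. Two bonds form, C5-C3 and N7-C4, and no bond breaks as drawn. C5-N6 drops to a single bond. C3-C4 is a triple bond in the alkyne and a double bond in the product. The changed group stands directly on C5, an atom that gains a bond in the reaction. Each product is a neutral five-membered ring of C5, N6, N7, C4 and C3, with a nitrogen-nitrogen double bond in the ring. In that ring C5 is a saturated carbon holding the ester group and the varied group, and C4 holds the cyanomethyl group.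

The geometries come from the gas phase for both media; either member's barrier starts from the separated molecules; electronic energy and the level B3LYP-D3(BJ)/def2-SVP apply to every barrier here; gaps of 1.0 kcal/mol or less are left uncalled.

In the gas phase the calculation gives 11.7 kcal/mol for the ethyl member and 14.3 kcal/mol for the methylsulfonyl member: the two lie 2.6 kcal/mol apart, and the ethyl member has the lower barrier.

The ethyl member's barrier stands at 13.7 kcal/mol and the methylsulfonyl member's at 16.9 kcal/mol in a conductor-like polarizable continuum model of acetonitrile; the gap is 3.2 kcal/mol, and the lower barrier is the ethyl member's.

Going from the gas phase to the conductor-like model of acetonitrile, the barrier of the ethyl member moves by +2.0 kcal/mol, that of the methylsulfonyl member by +2.6 kcal/mol; the gap between the two, counted as the methylsulfonyl member's barrier less the ethyl member's, changes from +2.6 kcal/mol to +3.2 kcal/mol, by 0.6 kcal/mol.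

For the 406 pairs counted in this class, which 379 reactions make up, barriers move by 1.7 kcal/mol in the median, gaps by 0.6 kcal/mol, each taken without its sign; in eight of ten pairs the gap moves by 1.3 kcal/mol at most; of the 281 pairs whose gap is called in the gas phase, the order in the conductor-like model of acetonitrile is the same in 251, the reverse in 2 and too close to call in 28; the count takes in this pair too.

Should a further pair of this class come up, the gap in the gas phase carries over to the conductor-like model of acetonitrile as it is, within 1.3 kcal/mol in eight cases of ten; against a gap's 0.6 kcal/mol, a barrier's own median move is 1.7 kcal/mol: twice as much or more; what is counted is what the change of medium does to a pair's gap, not the error of the continuum model.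

The gap of this pair moves by 0.6 kcal/mol, which lies within the 1.3 kcal/mol that covers eight cases of ten; and the order stands: the lower barrier is the ethyl member's in the gas phase and in the conductor-like model of acetonitrile.

How often such an estimate holds was counted on some computed cases of the class; for further cases it may hold less often.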